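A: Take the reactant as drawn, `[H]/N=[CH:8]\[N:5](/[CH:6]=[O+]/[H])[CH-:4]C`. N5 carries three carbon groups: the carbanion centre C4 with its methyl group, the protonated formyl carbon C6, and the imine carbon C8.
B: So a formal negative charge sits on C4 and a formal positive charge on the oxygen attached to C6, with N5 between them. And the product?
A: It is `[H]/N=[CH:8]\[CH:6](O)/[N:5]=[CH:4]\C`, with no formal charges left. C8 is now bonded to C6, which also bears a hydroxyl group. The bond C6-C8 forms and C8-N5 breaks, all in the same step. C4-N5 rises to a double bond, and the bond from C6 to oxygen drops to a single bond.
B: The imine carbon moves from N5 to the neighbouring carbon, then. Where do the structures come from?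
A: The saddle point and the minima on both sides were optimised at B3LYP-D3(BJ)/def2-SVP. Every other level is a single point on those structures.
B: Two open questions. How high is the barrier at each level? How large is each shift against the level of the geometries?
A: The convention comes ahead of any energy: barriers are counted from the minimum at the reactant end of the path; unless something else is named they are given in electronic energy, in the gas phase, at B3LYP-D3(BJ)/def2-SVP.
B: Start with the geometries' own level.
A: There the migration of C8 has a barrier of 21.7 kcal/mol in electronic energy above the minimum at the reactant end of the path at B3LYP-D3(BJ)/def2-SVP in the gas phase.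
B: And with the dispersion term left out of the name?
A: The single points yield a barrier of 21.0 kcal/mol in electronic energy above the minimum at the reactant end of the path at B3LYP/def2-SVP//B3LYP-D3(BJ)/def2-SVP in the gas phase.
B: Next, the two levels with the other basis set.
A: One of them returns a barrier of 20.0 kcal/mol in electronic energy above the minimum at the reactant end of the path at M06-2X/def2-TZVP//B3LYP-D3(BJ)/def2-SVP in the gas phase.
B: The remaining one?
A: For it the calculation finds a barrier of 20.2 kcal/mol in electronic energy above the minimum at the reactant end of the path at ωB97M-V/def2-TZVP//B3LYP-D3(BJ)/def2-SVP in the gas phase.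
B: Now the shifts, in the same order of levels.
A: Set against B3LYP-D3(BJ)/def2-SVP, B3LYP/def2-SVP//B3LYP-D3(BJ)/def2-SVP moves the barrier, counted from the minimum at the reactant end of the path, by 0.6 kcal/mol, which counts as about the same, both in electronic energy in the gas phase.
B: Go on.
A: Set against B3LYP-D3(BJ)/def2-SVP, M06-2X/def2-TZVP//B3LYP-D3(BJ)/def2-SVP lowers the barrier, counted from the minimum at the reactant end of the path, by 1.7 kcal/mol, both in electronic energy in the gas phase.
B: And the fourth level?
A: Set against B3LYP-D3(BJ)/def2-SVP, ωB97M-V/def2-TZVP//B3LYP-D3(BJ)/def2-SVP lowers the barrier, counted from the minimum at the reactant end of the path, by 1.5 kcal/mol, both in electronic energy in the gas phase.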